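`Fc1c(F)c(F)c([C@@H:6]2[CH2:8][C:9](c3ccccc3)=[N:1]2)c(F)c1F>>Fc1c(F)c(F)c(/[CH:6]=[N:1]\[C:9](c2ccccc2)=[CH2:8])c(F)c1F`

`c1ccc([C:9]2=[N:1][C@H:6](C3CC3)[CH2:8]2)cc1>>c1ccc([C:9](/[N:1]=[CH:6]\C2CC2)=[CH2:8])cc1`

Each of the two reactions drawn here, read from left to right, is a four-electron ring opening of a 1-azetine.

What stays the same in both is the core: a four-membered ring of N1, C6, C8 and C9, with a phenyl group on C9 and a carbon-nitrogen double bond, C9-N1, inside the ring. C8 is a methylene joined to C9 and C6. C6 is the one stereocentre of the ring and carries a hydrogen and the group that differs.

The bond changes are also the same in both. C8-C6 breaks, and it is the one bond that goes as drawn. No pair of atoms that was apart becomes bonded, and the four ring atoms stay connected as an open chain running C8, C9, N1, C6. C9-N1 drops to a single bond. N1-C6 rises to a double bond. C8-C9 rises to a double bond.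

In the pentafluorophenyl member, C6 carries a benzene ring with fluorine on all five of its free positions. In the cyclopropyl member, C6 carries a three-membered carbon ring, attached through one of its carbons. That group is the one change, and it sits directly on a reacting atom, the carbon that gives up its bond to C8 and ends up doubly bonded to N1. The product in each case has a methylene end at C8, the phenyl group on C9, and a hydrogen and the changed group at the other end, C6.

At 1.0 kcal/mol or less a gap counts as too close to call; the barriers are given at B3LYP-D3(BJ)/def2-SVP, in the gas phase, all of them; each structure is optimised at B3LYP-D3(BJ)/def2-SVP, and the harmonic frequencies are computed on it at the same level; for either member a barrier is the height above the reactant at its lowest located minimum; 298.15 K and 1 atm, ideal gas, are the conditions of the free energies.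

The barriers in electronic energy are 35.8 kcal/mol for the pentafluorophenyl member and 36.6 kcal/mol for the cyclopropyl member: the two lie 0.8 kcal/mol apart, too close to call.

In free energy one finds a barrier of 33.9 kcal/mol for the pentafluorophenyl member and of 35.0 kcal/mol for the cyclopropyl member, a gap of 1.1 kcal/mol with the pentafluorophenyl member as the lower.

The pentafluorophenyl member's barrier moves by -1.9 kcal/mol from electronic energy to free energy, the cyclopropyl member's by -1.6 kcal/mol; with its sign, as the cyclopropyl member's barrier less the pentafluorophenyl member's, the gap reads +0.8 kcal/mol and then +1.1 kcal/mol: a move of 0.3 kcal/mol.

Among 399 counted pairs that 336 reactions of the class form, a barrier's move has a median size of 1.6 kcal/mol, a gap's move one of 0.3 kcal/mol, and eight of ten gaps move by no more than 0.7 kcal/mol; 266 of the pairs have a gap that is called in electronic energy: in free energy the order is kept in 251 of these, turned round in none and too close to call in 15; this pair is one of those counted.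

If a further pair of this class is in question, the estimate of the gap in free energy is the gap in electronic energy, to within 0.7 kcal/mol in eight cases of ten; a single barrier is another matter: its median move, 1.6 kcal/mol, is at least twice the gap's, 0.3 kcal/mol; these numbers are on the change of the kind of energy alone, not on how true the harmonic treatment is.

Worked on this pair: a move of 0.3 kcal/mol, within the allowance of 0.7 kcal/mol; too close to call in electronic energy, the pair's order is called in free energy: the pentafluorophenyl member has the lower barrier.

How often such an estimate holds was counted on some computed cases of the class; for further cases it may hold less often.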